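What happens between this diazo compound and this thioketone, and what do I allow for when its barrier comes from a different calculation?

Start with the groups at the reacting atoms in `CC(=O)[CH:5]=[N+:2]=[N-:3].C[C:9](C1CC1)=[S:6]>>CC(=O)[C@H:5]1[N:2]=[N:3][C@:9](C)(C2CC2)[S:6]1`. In the diazo compound, C5 carries one hydrogen and an acetyl group, and it is double-bonded to N2, which is double-bonded in turn to the terminal N3. N2 bears a formal positive charge and N3 a formal negative charge. The carbonyl carbon of the acetyl group is bonded directly to C5. In the thioketone, C9 is double-bonded to S6 and carries a methyl group and a cyclopropyl group, whose three-membered ring is attached to C9 through one of its carbons.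

The step drawn here, read from left to right, is a 1,3-dipolar cycloaddition of a diazo compound to a thiocarbonyl group.

Now follow the labels. Two bonds form: C5-S6 joins the carbon end of the diazo unit to the sulfur, and N3-C9 joins the terminal nitrogen to the thiocarbonyl carbon. C5-N2 drops to a single bond, and S6-C9 drops to a single bond as well. The acetyl, methyl and cyclopropyl groups each stay on their carbons.

The product is `CC(=O)[C@H:5]1[N:2]=[N:3][C@:9](C)(C2CC2)[S:6]1`. What is new in it is a five-membered ring of C5, N2, N3, C9 and S6, with a nitrogen-nitrogen double bond inside it and the formal charges gone. C5 now bears its hydrogen, the acetyl group, N2 and S6; C9 bears the methyl group, the cyclopropyl group, N3 and S6, and both carbons are drawn as stereocentres.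

The geometries come from B3LYP-D3(BJ)/def2-SVP; the barriers, electronic energies in the gas phase, count from the separated molecules. At M06-2X/def2-TZVP this step's barrier is 13.9 kcal/mol, at ωB97M-V/def2-TZVP 12.3 kcal/mol: a move by -1.6 kcal/mol. Over 34 steps of the class, computed alike, that change has a median of -1.2 kcal/mol; its middle eight tenths run from -1.7 kcal/mol to -0.5 kcal/mol: this step lies inside that span. The barrier at M06-2X/def2-TZVP with the class's median added came within 0.7 kcal/mol of the barrier at ωB97M-V/def2-TZVP in eight of ten or more of these steps: allow for as much on a next step of the class. For this step too the sum came within the allowance: 12.7 kcal/mol, 0.4 kcal/mol from its barrier at ωB97M-V/def2-TZVP; with nothing added the two barriers lie 1.6 kcal/mol apart; this step is itself among the 34 steps counted.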